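`C[NH:5][CH2:9][N:1](C)[CH:7]=O`

Which bonds have to be made and broken among N1, N5, C7 and C9 in `C[NH:5][CH2:9][N:1](C)[CH:7]=O>>C[N:1]=[CH2:9].C[NH:5][CH:7]=O`? The steps classed with this one are steps that start from one molecule, taken from a public data set and computed anew; they share one pattern of bonds with it: a carbon-nitrogen bond forms, two carbon-nitrogen bonds break and a carbon-nitrogen single bond becomes a double bond. In the steps of one class the same bonds change and the same ones share an atom; the members have at most 10 non-hydrogen atoms.

What is the starting molecule? It is one open chain. N5 bears a methyl group and a hydrogen and is joined to the methylene carbon C9. C9 is joined in turn to N1, which bears a methyl group of its own and the formyl carbon C7. C7 carries a hydrogen and a double bond to oxygen; with it, N1 is the nitrogen of an amide, while N5 is that of an amine.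

Which partners change? C7 changes its nitrogen: N1-C7 breaks and N5-C7 forms. C9 changes its bonding too: C9-N5 breaks and C9-N1 rises to a double bond.

Where do the reacting atoms stand at the saddle point? There, N1, C7, N5 and C9 form a ring of four atoms.

What comes out? The step yields two molecules: the imine `[CH2:9]=[N:1]C`, whose N1 bears the methyl group beside its double bond to the methylene carbon C9, and the formamide `C[NH:5][CH:7]=O`, whose N5 now bears methyl, hydrogen and the formyl carbon.

In this class one molecule passes through the saddle point; level, geometries and harmonic frequencies: B3LYP-D3(BJ)/def2-SVP, gas phase; both barriers count from the minimum at the reactant end of the path. Zero-point energy is what a molecule's vibrations keep at absolute zero; a barrier takes in its change from starting point to saddle point. In electronic energy the barrier is 61.0 kcal/mol, with zero-point energy 58.8 kcal/mol: this step's correction comes to -2.2 kcal/mol. 156 of this class's steps give a median correction of -2.5 kcal/mol; their middle four fifths span -3.6 kcal/mol to -1.6 kcal/mol; the step told here lies inside that range. To estimate a further step of this class, take 2.5 kcal/mol off its electronic barrier and expect to be within 1.1 kcal/mol, as for at least four in five counted steps. What the median correction gives here, 58.5 kcal/mol, misses the computed 58.8 kcal/mol by 0.3 kcal/mol: inside the margin.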